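Which bonds have to be made and broken in `N#CC[N:3]=[N+:8]=[N-:5].COC[C:6]#[C:9]C>>COC[c:6]1[n:5][n:8][n:3](CC#N)[c:9]1C`, and how high is the barrier?

Two bonds have to be made, N3-C9 and N5-C6, and nothing has to break outright: N3-N8, N8-N5 and C6-C9 stay in place as bonds of reduced order. To see how that comes about, read the two sides of the arrow in turn.

The partner on the left is an azide. N3, N8 and N5 stand in a chain, with a formal plus charge on N8 and a formal minus charge on N5, and N3 carries the cyanomethyl group. The other partner is an alkyne. C6 and C9 are joined by a triple bond, C6 carries the methoxymethyl group and C9 carries a methyl group. Neither alkyne carbon bears a hydrogen.

Now trace the labels across the arrow. On the right N3 is bonded to C9 and N5 is bonded to C6, so each end of the azide chain has taken one carbon of the alkyne and a ring has closed. The product is a triazole, a ring of five atoms that runs C6, N5, N8, N3, C9 and back to C6. N8 keeps its place in the middle of the chain and gains no new partner. The cyanomethyl group stays on N3, so the ring nitrogen with a substituent stands next to the carbon with the methyl group. The methoxymethyl group stays on C6, and C6 is bonded to N5, a ring nitrogen with no substituent. Neither the cyano group nor the ether oxygen has a bond that changes in this step.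

N3-C9 and N5-C6 form in the same step. At its saddle point the reacting atoms form a ring of five atoms.

Each number in a solvent rests on single points at the gas-phase geometries, in electronic energy at B3LYP-D3(BJ)/def2-SVP, and is set against the gas phase; the barrier is counted from the complex of the two partners; up to 0.5 kcal/mol counts as about the same. The calculation finds a barrier of 18.2 kcal/mol in the gas phase. Acetonitrile raises the barrier by 1.1 kcal/mol in the conductor-like model and raises it by 1.1 kcal/mol in SMD. Toluene raises the barrier by 0.7 kcal/mol in the conductor-like model and raises it by 0.4 kcal/mol in SMD: the second counts as about the same as in the gas phase. In the conductor-like model the barrier comes out about the same in acetonitrile and in toluene: 0.4 kcal/mol apart. C9 is the alkyne carbon with the methyl group, and in the product it stands in the ring beside N3. By charge is meant the IAO charge. The labelled atoms are N3, N8 and N5 of the azide and C6 and C9 of the alkyne, and the bonds that change at them are N3-C9 and N5-C6, which form, and N3-N8, N8-N5 and C6-C9, which stay as bonds of reduced order. At the transition state the labelled atoms bear 0.26 e less charge, signs aside, than at the reactant end of the path. Take 100 steps computed alike whose labelled atoms bear over 0.10 e less charge, signs aside, at the transition state: acetonitrile in the conductor-like model lowers the barrier in 31 of them, leaves it about the same in 35 and raises it in 34; this step is among the 34 with the higher barrier; in SMD acetonitrile raises this step's barrier.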